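Notes to self, one step: `C[N:7]=[N+:4]=[N-:2].COB(OC)/[CH:6]=[CH:3]/C>>COB(OC)[C@@H:6]1[N:2]=[N:4][N:7](C)[C@H:3]1C`.

The forecaster mistakenly reasoned that the terminal nitrogen N2 would be the more nucleophilic end of the nitrogen chain; in an azide that end is the substituted nitrogen, here N7. As drawn, from left to right, this step is a 1,3-dipolar cycloaddition of an azide to an alkene. Partner A is `C[N:7]=[N+:4]=[N-:2]`, which bears N2, N4 and N7, and partner B is `C/[CH:3]=[CH:6]/B(OC)OC`, which bears C3 and C6.

Reading the drawing: N7 carries a methyl group, N4 is the middle atom, and N2 is the free end. On the other molecule, C6 carries the boron with its two methoxy groups, and C3 carries a methyl group. Two bonds form, N7-C3 and N2-C6. The product ring holds five atoms: C3, C6, N2, N4 and N7.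

Back to the forecast. It reasoned, from its mistaken premise about N2, that the methyl-bearing N7 would be the less nucleophilic end. The forecaster assumed that the empty p orbital on boron would pull density out of the double bond and lower its empty frontier orbital. It expected the main interaction to run from the filled orbital of partner A to the empty orbital of partner B. The forecaster thought that the alkoxy groups on boron and the methyl group on C3 would blunt this effect. Partner B should then be a weak acceptor, and the barrier should stay in the range of sluggish azide additions. The forecaster argued that forming two bonds from one complex would cost entropy, and that free energy would count this cost in full. That would push the barrier upward.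

For the geometry, the forecaster inferred that N2-C6 would be the shorter bond at the transition state because, on its mistaken ranking of the azide's ends, N2 would be the more reactive nitrogen. It expected N7-C3 to be the longer one. Both bonds should still be long next to the single bonds of the product, and both partners should be only partly distorted. The forecaster concluded that the transition state would be early.

Now the calculation, starting with the path itself. The path has a single stage. Energies need their convention: unless something else is named, an energy here is a free energy (low modes after Grimme, 1 atm) at ωB97M-V/def2-TZVP on geometries from B3LYP-D3(BJ)/def2-SVP in the gas phase and a barrier is counted from the complex of the two partners. Over the step as drawn, the calculation has a reaction energy of -19.5 kcal/mol between the minima at the two ends of the path, in free energy (low modes after Grimme, 1 atm) at ωB97M-V/def2-TZVP//B3LYP-D3(BJ)/def2-SVP in the gas phase. The climb to the transition state comes out as a 23.4 kcal/mol barrier above the complex of the two partners, in free energy (low modes after Grimme, 1 atm) at ωB97M-V/def2-TZVP//B3LYP-D3(BJ)/def2-SVP in the gas phase. The blind forecast of 27.0 kcal/mol for the barrier in free energy (low modes after Grimme, 1 atm) above the complex of the two partners at ωB97M-V/def2-TZVP//B3LYP-D3(BJ)/def2-SVP in the gas phase proved 3.6 kcal/mol too high.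

With the energy settled, the geometry. How long are the two new bonds at the transition state? The optimised structure has N7-C3 measuring 2.08 Å at the transition state. The forecast of 2.35 Å for N7-C3 proved 0.27 Å too long. The other new bond in that structure shows N2-C6 measuring 2.26 Å. The forecast of 2.15 Å for N2-C6 proved 0.11 Å too short, which counts as a hit. Side by side, N2-C6 at the transition state, 2.26 Å, is longer than N7-C3, 2.08 Å. The forecast that N2-C6 would be the shorter bond does not hold. For scale, the ring of the product carries N7-C3 measuring 1.47 Å at the product end of the path and N2-C6 measuring 1.49 Å.

Bond orders next: bond orders are Wiberg bond orders in the IAO basis and charges are IAO charges, at B3LYP-D3(BJ)/def2-SVP. For the two new bonds, the bond order of N7-C3 at the transition state, 0.36, and that of N2-C6, 0.31, are about the same. The bonds inherited from the partners are at that point N7-N4 with a bond order of 1.42 at the transition state, C3-C6 with a bond order of 1.48 and N4-N2 with a bond order of 2.10. The two new bonds come with a synchronicity of 0.92 at the transition state. How far has each one come? N7-C3 has made 37% of its change in bond order at the transition state, and N2-C6 has made 32% of its change in bond order. The two forming bonds have made 34% of their change in bond order on average. On the position of the saddle point along the path, the blind forecast that the transition state would be early holds: the transition state is early.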